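Which way round does `C#[N+][CH2-]` add to `CC#Cc1ccc(C(=O)OC)cc1`, and how high is the barrier each way?

Let us begin with what the drawings show, and let us keep the atom labels in view throughout. In `[CH:2]#[N+:7][CH2-:1]` the nitrile ylide has three atoms in a row. C1 is a methylene end with a formal negative charge, N7 in the middle has a formal positive charge, and C2 bears one hydrogen and is triply bonded to N7. In `COC(=O)c1ccc([C:3]#[C:8]C)cc1` the two alkyne carbons carry different groups. C3 bears the aryl ring, which has the ester group at its para position, and C8 bears a methyl group.

The two ends of the ylide can meet the two ends of the alkyne in two ways. So the question reduces to a pairing: C1 with C3 and C2 with C8, or C1 with C8 and C2 with C3. Either pairing closes a five-membered ring. Path 1 is drawn as `[CH:2]#[N+:7][CH2-:1].COC(=O)c1ccc([C:3]#[C:8]C)cc1>>COC(=O)c1ccc([C:3]2=[C:8](C)[CH:2]=[N:7][CH2:1]2)cc1`, where C2-C8 forms and C1-C3 forms. Path 2 is drawn as `[CH:2]#[N+:7][CH2-:1].COC(=O)c1ccc([C:3]#[C:8]C)cc1>>COC(=O)c1ccc([C:3]2=[C:8](C)[CH2:1][N:7]=[CH:2]2)cc1`, where C2-C3 forms and C1-C8 forms. On both paths, the C3-C8 triple bond of the alkyne appears as a double bond in the ring, and so does the C2-N7 triple bond of the ylide. The two products differ in where the methylene sits. In `COC(=O)c1ccc([C:3]2=[C:8](C)[CH:2]=[N:7][CH2:1]2)cc1` C1 is joined to C3, the ring carbon that bears the aryl group. In `COC(=O)c1ccc([C:3]2=[C:8](C)[CH2:1][N:7]=[CH:2]2)cc1` C1 is joined to C8, the ring carbon that bears the methyl group.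

What would one expect from the structures alone? The forecaster reasoned that the para ester would polarize the triple bond and push its empty orbital toward C8. It reasoned that charge building up on C3 would spread over the ring and the ester. The forecaster pictured C2 as a carbene-like carbon and the most nucleophilic site early in the approach. C2 should therefore reach for C8, while C1 should close onto C3. The forecaster expected that path 1 would have the lower barrier and guessed a size for the gap.

The level is ωB97M-V/def2-TZVP//B3LYP-D3(BJ)/def2-SVP in the gas phase and the energies are given in electronic energy, unless something else is named; a barrier is counted from the separated molecules. The blind forecast that path 1 would have the lower barrier holds: the barrier in electronic energy above the separated molecules at ωB97M-V/def2-TZVP//B3LYP-D3(BJ)/def2-SVP in the gas phase on path 1, 9.9 kcal/mol, is lower than that on path 2, 11.2 kcal/mol. On the size of the gap, the blind forecast of 2.0 kcal/mol for the gap by which path 1 would lie below the other, both barriers taken in electronic energy above the separated molecules at ωB97M-V/def2-TZVP//B3LYP-D3(BJ)/def2-SVP in the gas phase, came out 0.7 kcal/mol too large, which counts as a hit.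

Set side by side, the barrier in electronic energy above the separated molecules at ωB97M-V/def2-TZVP//B3LYP-D3(BJ)/def2-SVP in the gas phase of path 1 lies 1.3 kcal/mol below that of path 2. Path 1 is favoured over path 2, of the paths computed.

Now let us look inside the two transition states and ask how far the new bonds have come. Bond orders are Wiberg bond orders in the IAO basis, at B3LYP-D3(BJ)/def2-SVP. On path 1, C2-C8 stands at 23% of its change in bond order at the transition state of path 1, and C1-C3 stands at 17% of its change in bond order. Turning to path 2, C2-C3 stands at 16% of its change in bond order at the transition state of path 2, and C1-C8 stands at 23% of its change in bond order. The transition state is early in both paths. The two paths are about the same in the mean share of their change in bond order that the two forming bonds have made and the synchronicity, all at the transition state.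

The far end of each path comes next, with the two ring products we drew at the start. The reaction energy in electronic energy between the separate, relaxed molecules of the two sides at ωB97M-V/def2-TZVP//B3LYP-D3(BJ)/def2-SVP in the gas phase on path 2, -93.2 kcal/mol, and that on path 1, -93.0 kcal/mol, are about the same.

Last comes the level that supplied the geometries. The barrier in electronic energy above the separated molecules at B3LYP-D3(BJ)/def2-SVP in the gas phase on path 2, 8.9 kcal/mol, is higher than that on path 1, 7.0 kcal/mol.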